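`F[C:3](=[CH2:8])/[C:1](c1ccccc1)=[CH:5]\[CH3:2]`

The bonds to be made and broken are H2-C8, which forms, and H2-C2, which breaks, in `F[C:3](=[CH2:8])/[C:1](c1ccccc1)=[CH:5]\[CH3:2]>>F/[C:3]([CH3:8])=[C:1](\c1ccccc1)[CH:5]=[CH2:2]`. Reading the labels along the drawing gives a chain of five carbons: C2, C5, C1, C3 and C8. H2 sits on the methyl carbon C2 in the reactant, and it ends up on C8, the methylene end of the chain, which becomes a methyl group in the product. The fluorine stays on C3 and the phenyl ring stays on C1. Along the chain, C2-C5 rises to a double bond, C5-C1 drops to a single bond, C1-C3 rises to a double bond and C3-C8 drops to a single bond. The step drawn here, read from left to right, is a [1,5]-sigmatropic hydrogen shift.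

Anyone planning around this step wants a number for its cost. How high is the barrier to moving H2 from C2 to C8? How far does that number differ from one level to another? Where does the product end up against the reactant at each level? The saddle point and the minima on both sides were optimised at B3LYP-D3(BJ)/def2-SVP, the geometry's own level, and each further level is a single point on those geometries. Unless something else is named, an energy here is an electronic energy at B3LYP-D3(BJ)/def2-SVP in the gas phase and a barrier is counted from the reactant at its lowest located minimum.

The level that produced the structures comes to a 35.2 kcal/mol barrier at B3LYP-D3(BJ)/def2-SVP in the gas phase, in electronic energy, above the reactant at its lowest located minimum. The calculation with a different recipe on those structures arrives at a 39.0 kcal/mol barrier at M06-2X/6-31G(d)//B3LYP-D3(BJ)/def2-SVP in the gas phase, in electronic energy, above the reactant at its lowest located minimum. The next three levels share one functional and differ in basis set. The first of them brings a 37.1 kcal/mol barrier at ωB97X-D/def2-SVP//B3LYP-D3(BJ)/def2-SVP in the gas phase, in electronic energy, above the reactant at its lowest located minimum. The second brings a 38.0 kcal/mol barrier at ωB97X-D/def2-TZVP//B3LYP-D3(BJ)/def2-SVP in the gas phase, in electronic energy, above the reactant at its lowest located minimum. The third brings a 38.2 kcal/mol barrier at ωB97X-D/6-311+G(d,p)//B3LYP-D3(BJ)/def2-SVP in the gas phase, in electronic energy, above the reactant at its lowest located minimum. The remaining level has a functional of its own and yields a 38.6 kcal/mol barrier at ωB97M-V/def2-TZVP//B3LYP-D3(BJ)/def2-SVP in the gas phase, in electronic energy, above the reactant at its lowest located minimum.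

Now the product against the reactant, with the levels in the same order. The geometry's own level has a -1.4 kcal/mol reaction energy at B3LYP-D3(BJ)/def2-SVP in the gas phase, in electronic energy, between the reactant and the product, each at its lowest located minimum. The first single point has a -0.6 kcal/mol reaction energy at M06-2X/6-31G(d)//B3LYP-D3(BJ)/def2-SVP in the gas phase, in electronic energy, between the reactant and the product, each at its lowest located minimum. The group sharing one functional opens with a -1.5 kcal/mol reaction energy at ωB97X-D/def2-SVP//B3LYP-D3(BJ)/def2-SVP in the gas phase, in electronic energy, between the reactant and the product, each at its lowest located minimum. Its second member has a -2.0 kcal/mol reaction energy at ωB97X-D/def2-TZVP//B3LYP-D3(BJ)/def2-SVP in the gas phase, in electronic energy, between the reactant and the product, each at its lowest located minimum. Its third member has a -1.7 kcal/mol reaction energy at ωB97X-D/6-311+G(d,p)//B3LYP-D3(BJ)/def2-SVP in the gas phase, in electronic energy, between the reactant and the product, each at its lowest located minimum. The remaining level closes the series with a -1.7 kcal/mol reaction energy at ωB97M-V/def2-TZVP//B3LYP-D3(BJ)/def2-SVP in the gas phase, in electronic energy, between the reactant and the product, each at its lowest located minimum.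

What is left is the gap between each single point and the level of the geometry. From B3LYP-D3(BJ)/def2-SVP to M06-2X/6-31G(d)//B3LYP-D3(BJ)/def2-SVP the barrier, counted from the reactant at its lowest located minimum, rises by 3.8 kcal/mol; both barriers are in electronic energy in the gas phase. Within the group sharing one functional, from B3LYP-D3(BJ)/def2-SVP to ωB97X-D/def2-SVP//B3LYP-D3(BJ)/def2-SVP the barrier, counted from the reactant at its lowest located minimum, rises by 1.9 kcal/mol; both barriers are in electronic energy in the gas phase. On the second basis set of that group, from B3LYP-D3(BJ)/def2-SVP to ωB97X-D/def2-TZVP//B3LYP-D3(BJ)/def2-SVP the barrier, counted from the reactant at its lowest located minimum, rises by 2.8 kcal/mol; both barriers are in electronic energy in the gas phase. On the third, from B3LYP-D3(BJ)/def2-SVP to ωB97X-D/6-311+G(d,p)//B3LYP-D3(BJ)/def2-SVP the barrier, counted from the reactant at its lowest located minimum, rises by 3.0 kcal/mol; both barriers are in electronic energy in the gas phase. For the remaining level, from B3LYP-D3(BJ)/def2-SVP to ωB97M-V/def2-TZVP//B3LYP-D3(BJ)/def2-SVP the barrier, counted from the reactant at its lowest located minimum, rises by 3.4 kcal/mol; both barriers are in electronic energy in the gas phase.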